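`c1cc(ccn1)CN[C:8](=[O:5])[CH2:2][N:1]([CH3:6])[C:7](/[CH:3]=C/c1cccc2c1cccc2)=[O:4]`

From the naphthalene end, an alkene link runs through C3 to the carbonyl carbon C7, which carries O4 and is bonded to N1. N1 also holds the methyl C6 and the methylene C2. C2 leads on to the second carbonyl carbon C8 with O5, whose amide nitrogen bears a methylene that carries a pyridine ring. The moving part is the bond C7-N1. No bond forms or breaks: this is a turn around the bond from carbon to nitrogen of a tertiary amide.

The forecaster began from the amide link C7-N1, which held partial double character, and reasoned that twisting it broke the overlap between the nitrogen lone pair and the carbonyl. The alkene at C3 competed for the electron demand of the carbonyl, and the electron-poor methylene C2 beside C8 made N1 a poorer donor, so both features were taken to lower the barrier a little. Against this, the forecaster judged the start to be stabilised: with C2 on the side of O4, the neighbouring secondary amide hydrogen could curl back and bond to O4 within a ring, a strong gas-phase contact that had to break on the way to the saddle and pushed the barrier back up. At the end, C6 was placed beside O4 and the larger C2 arm beside the vinyl C3, with that contact lost and the arm somewhat crowded against the alkene hydrogen. Other weak contacts in the chain were thought to compensate in part, which left the end a modest amount above the start. At the saddle, the forecaster pictured N1 turning pyramidal while the bond lost its double character and stretched.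

A neural network potential named OrbMol v2 provided both geometries and energies. C2 and C6 trade places: C2 is on the side of O4 in the first minimum, C6 in the second minimum. The measure is gas-phase electronic energy, from the first minimum, unless noted. The path crosses a saddle point 14.1 kcal/mol above the start in electronic energy, and the same crossing amounts to a barrier of 13.8 kcal/mol in free energy at 298 K, low modes treated after Grimme. The path was traced from a single initial conformer. The forecast of 16.0 kcal/mol for the barrier in electronic energy lay 1.9 kcal/mol too high. The step ends 4.0 kcal/mol above its start in electronic energy, and in free energy at 298 K, the end minus the start is 2.9 kcal/mol. For the end minus the start in electronic energy the guess came to 2.0 kcal/mol, 2.0 kcal/mol too low. The step carries a return barrier of 10.1 kcal/mol in electronic energy. C7-N1 stands at 1.43 Å in the transition structure, against 1.36 Å in the first minimum and 1.38 Å in the second minimum. The forecast of 1.44 Å for the axis at the saddle point was 0.01 Å too long. The potential mimics ωB97M-V in def2-TZVPD. The sum of the three bond angles at N1 moves from 358° through about 345° at the saddle point to 355°. The torsion O4-C7-N1-C6 runs from about 165° through 66° at the saddle to about 5°. At the transition state both groups on N1 lean toward O4, one on each face of the carbonyl plane. At the transition state the dihedral angle N1-C2-C8-O5 comes to 134°; it is about 95° in the first minimum and about 160° in the second minimum. C2-C8 turns as well on the way, and the group joined through C7-C3 turns as well. Just one of the two ways over the top was computed.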